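In `CO[C:6]1=[CH:7]C[CH:4]=[CH:5]1.N#C[C:3]#[CH:1]>>CO[C:6]1=[CH:5][C@H:4]2C[C@@H:7]1[C:3](C#N)=[CH:1]2` the bonds to be made are C7-C3 and C4-C1. The step drawn here, read from left to right, is a Diels-Alder reaction with an alkyne as the dienophile. The left side holds two molecules. One is a five-membered carbon ring in which C7-C6 and C5-C4 are drawn double, C6-C5 stands single between them, and a methylene group links C7 to C4. A methoxy group stands on C6, and C7, C5 and C4 each carry one hydrogen. The other molecule is cyanoacetylene, whose triple bond C3-C1 has the cyano group on C3 and a hydrogen on C1. The right side holds one bicyclic molecule: a new ring of six carbons runs through C7, C6, C5, C4, C1 and C3, and the methylene group bridges C4 and C7. No bond breaks outright. C7-C6 drops to a single bond, C5-C4 drops to a single bond, and C6-C5 rises to a double bond. C3-C1, triple on the left, is drawn double on the right. C7 and C4 each carry a hydrogen and are bonded to four atoms in the product. The cyano-bearing C3 is bonded to C7, the neighbour of the methoxy-bearing C6, while C1, with its hydrogen, is bonded to C4. A reaction energy is the difference between the separate, relaxed molecules of the two sides; the comparison is of electronic energies in the gas phase; one set of geometries, optimised at B3LYP-D3(BJ)/def2-SVP, serves both levels. The reaction energy of this step is -32.8 kcal/mol at B3LYP/def2-SVP, -39.6 kcal/mol at B3LYP-D3(BJ)/def2-SVP, a shift of -6.8 kcal/mol. Over 121 counted steps of this class, the shift has its median at -8.6 kcal/mol; -10.8 kcal/mol to -6.9 kcal/mol holds eight of ten; this step is among those counted and lies over that span. As to a further step of the class, its reaction energy at B3LYP/def2-SVP less 8.6 kcal/mol stands for the one at B3LYP-D3(BJ)/def2-SVP, allowing 2.2 kcal/mol, that span's farthest reach from its median; the margin is on the shift between the two levels alone, not on how accurate either level is. On this step: -32.8 kcal/mol less 8.6 kcal/mol gives -41.4 kcal/mol, against -39.6 kcal/mol at B3LYP-D3(BJ)/def2-SVP; the difference, 1.8 kcal/mol, is inside the margin; since the margin is the span's longer side, a step beyond the end nearer the median can still lie inside it.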